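`C[C@@H:4](c1ccoc1)[OH:7].C/[CH:5]=[N:6]/C`

Which bonds have to be made and broken among H4, H7, C4, O7, C5 and N6 in `C[C@@H:4](c1ccoc1)[OH:7].C/[CH:5]=[N:6]/C>>C[C:4](c1ccoc1)=[O:7].C[CH2:5][NH:6]C`?

The step drawn here, read from left to right, is an uncatalysed transfer of two hydrogens from an alcohol to an imine.

Two bonds form, H4-C5 and H7-N6. Two bonds break, H4-C4 and O7-H7. C4-O7 rises to a double bond, and C5-N6 drops to a single bond.

What carries the two hydrogens at the start? The alcohol `C[C@H:4]([OH:7])c1ccoc1` holds them on neighbouring atoms. C4 bears H4, O7, a methyl group and a furan ring, and O7 bears H7. The four groups on C4 all differ, so C4 is a stereocentre, drawn with one defined configuration. The furan ring has five atoms, four carbons and one oxygen, and C4 is attached to a ring carbon that has no bond to the ring oxygen.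

What receives them? The imine `C/[CH:5]=[N:6]/C` offers C5 and N6, joined by a double bond. C5 bears a methyl group and one hydrogen. N6 bears a methyl group and no hydrogen.

Which hydrogen goes where? H4 passes from carbon to carbon, from C4 to C5. H7 passes from O7 to N6. The furan ring and the three methyl groups take no part in any bond change as drawn.

What is new in the products? The ketone `C[C:4](=[O:7])c1ccoc1` has its new double bond C4-O7, and C4 now bears three groups and is a stereocentre no longer. In the amine `C[CH2:5][NH:6]C`, C5 now bears two hydrogens, and N6 bears the former H7 beside its methyl group and C5.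

On geometries from B3LYP-D3(BJ)/def2-SVP throughout: electronic energies in the gas phase, with barriers from the separated molecules. Between B3LYP-D3(BJ)/def2-SVP and B3LYP-D3(BJ)/def2-TZVP this step's barrier moves by +5.2 kcal/mol: from 16.4 kcal/mol to 21.6 kcal/mol. The 50 steps of its class computed alike show +5.7 kcal/mol in the median for that change, eight of ten between +5.0 kcal/mol and +6.8 kcal/mol: this step lies inside that span. For a next step of this class computed alike: add the class's median to the barrier at B3LYP-D3(BJ)/def2-SVP and allow for 1.1 kcal/mol: in eight of ten or more of these steps the sum lay that near the barrier at B3LYP-D3(BJ)/def2-TZVP. For this step the sum is 22.1 kcal/mol and the barrier at B3LYP-D3(BJ)/def2-TZVP 21.6 kcal/mol: 0.5 kcal/mol apart, within the allowance; without the median added the miss is 5.2 kcal/mol; this step is one of the 50 steps counted.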